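Notes on a methyl shift, read off the drawing before anything else. The reactant is `C[C-:3]=[N+:5]=[C:9](N)[C:1](C)(C)[CH3:8]`. C3 carries the formal negative charge and one methyl group, and it is double-bonded to N5, which carries the formal positive charge. N5 is double-bonded to C9. C9 bears an amino group and the quaternary carbon C1, and C1 holds three methyl groups, one of them C8. The product is `C[C:3](=[N:5][C:9](N)=[C:1](C)C)[CH3:8]`. There C3 has two methyl groups, the formal charges are gone, and C1 has two methyl groups.

Which bonds change? C8-C3 forms. C8-C1 breaks. As drawn, C9-C1 rises to a double bond, and C9-N5 drops to a single bond. The reacting atoms C8, C1, C9, N5 and C3 make a ring of five atoms at the saddle point, with the methyl carbon C8 between C1 and C3.

What would one expect from the structures alone? The forecaster reasoned that the charged reactant should give way to a neutral conjugated product with a strong energy release. It reasoned that the saddle point should therefore come early, with C8 closer to C1 than to C3. The forecaster argued that a methyl group should shift reluctantly compared with hydrogen because one carbon lobe would have to carry both partial bonds. The forecaster thought that the five-membered ring would force bending at C9 and N5, so it expected a barrier that can be overcome. The forecaster judged that the breaking bond would have given up a greater share of its order than the forming bond had picked up, so it expected C8-C1 to be the bond further along.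

Now the geometry of the saddle point. The calculation gives this comparison for the two contacts of C8: C8-C3 at the transition state, 2.36 Å, is longer than C8-C1, 2.16 Å. On the forming contact: the blind forecast of 2.30 Å for C8-C3 at the transition state came out 0.06 Å too short, which counts as a hit. On the breaking contact: the forecast of 2.15 Å for C8-C1 came out 0.01 Å too short, which counts as a hit.

How far has each bond come? A word on definitions: bond orders are Wiberg bond orders in the IAO basis and charges are IAO charges, at B3LYP-D3(BJ)/def2-SVP on the data set's geometries. The calculation gives a bond order of 0.40 for C8-C3 at the transition state and a bond order of 0.47 for C8-C1. In shares of the change: C8-C3 stands at 39% of its change in bond order, and C8-C1 stands at 53% of its change in bond order. On the two changing bonds: the blind forecast that C8-C1 would be further along than C8-C3 at the transition state has the numbers leaning in its favour: they put C8-C1 ahead, though not by enough on every measure for a firm call. The backbone of the ring shows a bond order of 1.27 for C9-C1 at the transition state and a bond order of 1.28 for C9-N5. Where does the charge sit on the three carbons involved in the shift? The calculation puts a charge of -0.45 e on C8, next to a charge of 0.02 e on C3 and a charge of 0.01 e on C1. On the position of the saddle point between the two sides: the two forming and breaking bonds have made 46% of their change in bond order on average, and this is a central transition state.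

Then the energies, and the convention for them: the level is B3LYP-D3/TZVP in the gas phase and the energies are given in electronic energy, unless something else is named; a barrier is counted from the reactant as the data set optimised it on its own. The saddle point and the energies, at B3LYP-D3/TZVP, come from the RGD1 data set, which assigned the saddle point to this reaction with a trained classifier and reports no path followed from it at a DFT level; ours, on the data set's geometries, are the bond orders and charges, at B3LYP-D3(BJ)/def2-SVP. How high is the climb? The calculation gives a 54.6 kcal/mol barrier in electronic energy at B3LYP-D3/TZVP in the gas phase (above the reactant as the data set optimised it on its own). On the barrier: the blind forecast of 32.0 kcal/mol for the barrier in electronic energy at B3LYP-D3/TZVP in the gas phase (above the reactant as the data set optimised it on its own) came out 22.6 kcal/mol too low. How do the two sides compare? The calculation gives a reaction energy in electronic energy at B3LYP-D3/TZVP in the gas phase (between the molecules of the two sides, each as the data set optimised it on its own) that comes to -30.8 kcal/mol. For the way back the calculation gives an 85.4 kcal/mol reverse barrier in electronic energy at B3LYP-D3/TZVP in the gas phase (above the product as the data set optimised it on its own).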